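Question: for the step `c1csc([C:3]#[N+:6][O-:2])c1.C[C:5](C=O)=[CH2:9]>>C[C@@:5]1(C=O)[C:3](c2cccs2)=[N:6][O:2][CH2:9]1`, where between reactants and product does the transition state lie, and how high is the barrier to it?

The step drawn here, read from left to right, is a 1,3-dipolar cycloaddition of a nitrile oxide to an alkene.

Partner A is `[O-:2][N+:6]#[C:3]c1cccs1`, which bears O2, C3 and N6, and partner B is `[CH2:9]=[C:5](C)C=O`, which bears C5 and C9. Two bonds form, C3-C5 and O2-C9, and they close a ring of five atoms: C3, N6, O2, C9 and C5. C5-C9 drops to a single bond. C3-N6 is drawn triple in partner A and double in the product, while O2-N6 is drawn single on both sides. As for the groups, C3 carries the thiophene ring, C5 carries a methyl group and the aldehyde group, and C9 is a bare methylene end. Two new bonds therefore have to be followed, and the answer starts with their lengths.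

At the transition state the reacting atoms form a ring of five atoms, and the carbonyl group on C5 is s-trans. The forming bonds span 2.28 Å for C3-C5 and 2.08 Å for O2-C9 at the transition state. Next to these stand C3-C5 at 1.54 Å at the product end of the path and O2-C9 at 1.44 Å.

How far has each bond travelled? By bond order is meant the Wiberg bond order in the IAO basis, by charge the IAO charge. The bond order of O2-C9 at the transition state, 0.33, is larger than that of C3-C5, 0.25. Measured against the product, C3-C5 has covered 27% of the way to its product bond order at the transition state, and O2-C9 has covered 35% of the way to its product bond order. Among the old bonds of the reacting atoms are C3-N6 with a bond order of 2.03, C5-C9 with a bond order of 1.49 and O2-N6 with a bond order of 1.37. On average the two forming bonds stand at 31% of their change in bond order, and the saddle point is early. The path runs in one stage.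

Now the energies. Unless the sentence names something else, read every energy as electronic energy at B3LYP-D3(BJ)/def2-SVP in the gas phase and every barrier as measured from the separated molecules. Which pair of frontier orbitals lies closer in energy? The gap from the HOMO of partner B to the LUMO of partner A, 5.4 eV, is larger than the gap from the HOMO of partner A to the LUMO of partner B, 4.5 eV.

That leaves the height of the step and the place where it ends. The step has a barrier that comes to 6.8 kcal/mol in electronic energy above the separated molecules at B3LYP-D3(BJ)/def2-SVP in the gas phase. It ends with a reaction energy that comes to -37.4 kcal/mol in electronic energy between the separate, relaxed molecules of the two sides at B3LYP-D3(BJ)/def2-SVP in the gas phase. For steps of this kind the more reliable ωB97M-V/def2-TZVP puts the reaction energy about 7 kcal/mol lower than B3LYP-D3(BJ)/def2-SVP does, which would make it about -44 kcal/mol for this step. ωB97M-V/def2-TZVP also gives this step a barrier of 10.9 kcal/mol, though it may overshoot there.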